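The forecaster saw the two drawn reactants, the drawn product, the list of bonds that change and the question asked; it saw no energy, no length and no bond order from the calculation. The structures themselves say the following. Partner A is `[CH2:3]=[CH:2]/[CH:1]=[CH:7]/[N+](=O)[O-]`, which bears C1, C2, C3 and C7, and partner B is `[CH2:9]=[CH:6]C(=O)C(F)(F)F`, which bears C6 and C9. In `O=[N+]([O-])/[CH:7]=[CH:1]/[CH:2]=[CH2:3]` a chain of four carbon atoms runs from C7 through C1 and C2 to the methylene end C3, and the nitro group stands on C7. In `O=C(C(F)(F)F)[CH:6]=[CH2:9]` the carbon-carbon double bond joins C6 and the methylene end C9, and C6 bears the carbonyl group, which in turn bears the trifluoromethyl group. In the product `O=C(C(F)(F)F)[C@H:6]1[CH2:3][CH:2]=[CH:1][C@@H:7]([N+](=O)[O-])[CH2:9]1` the six labelled carbon atoms make up a cyclohexene ring. Two bonds form, C3-C6 and C7-C9. C2-C1 rises to a double bond. C3-C2 drops to a single bond, C1-C7 drops to a single bond, and C6-C9 drops to a single bond.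

From these structures the forecaster reasoned that the nitro group drains the four-carbon chain and that the trifluoromethyl ketone drains the alkene. It reasoned that neither molecule would give electrons readily to the other, so the orbital match should be weak. The barrier was therefore expected to lie above that of a normal diene meeting an activated alkene. On the two new bonds, the forecaster argued that C9 should be the most electrophilic carbon of the alkene, while it mistook C7 for the least nucleophilic end of the chain; the nitro group in fact makes the far end, C3, the electrophilic one. On that mistaken premise, the forecaster thought that C3 would be the richer end, but that it would meet the less electrophilic C6. It reasoned that these pulls would cancel in part. The C7-C9 contact was expected to be the shorter one, because the forecaster pictured the carbonyl and trifluoromethyl groups taking up developing charge once C9 bonds. The C3-C6 contact was expected to be the longer one. For the place of the saddle point, the forecaster reasoned that a high barrier and a strong release of energy from two new sigma bonds would balance, so the transition state should be central.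

The optimised saddle point is an endo arrangement in which the ketone carbonyl group is s-cis to the C6-C9 double bond and the reacting atoms form a ring of six atoms, and it has a single imaginary frequency of 437i cm-1. The geometry comes before the energies. At the methylene end of partner A the calculation finds a C3-C6 distance of 2.52 Å at the transition state. The forecast of 2.32 Å for C3-C6 is 0.20 Å shorter than the calculated value. At the carbon that bears the nitro group the structure shows a C7-C9 distance of 2.06 Å. For this second contact, the forecast of 2.18 Å for C7-C9 is 0.12 Å longer than the calculated value and counts as a hit. Within the imaginary mode, C7-C9 makes up 75% of the stretching of the two forming bonds in the imaginary mode, and C3-C6 makes up 25% of the stretching of the two forming bonds in the imaginary mode.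

The height of the saddle point needs a convention: barriers are counted from the separated molecules; unless something else is named they are given in electronic energy, in the gas phase, at ωB97M-V/def2-TZVP//B3LYP-D3(BJ)/def2-SVP. Splitting the energy between the two molecules is possible at the level of the geometry, where the 18.3 kcal/mol of electronic energy to distort partner A, the 9.7 kcal/mol of electronic energy to distort partner B and the electronic interaction energy of -21.6 kcal/mol between them add up to the barrier of 6.4 kcal/mol in electronic energy above the separated molecules at B3LYP-D3(BJ)/def2-SVP in the gas phase. With the same geometry, the single-point energy yields a barrier of 13.6 kcal/mol in electronic energy above the separated molecules at ωB97M-V/def2-TZVP//B3LYP-D3(BJ)/def2-SVP in the gas phase. The blind forecast of 27.0 kcal/mol for the barrier in electronic energy above the separated molecules at ωB97M-V/def2-TZVP//B3LYP-D3(BJ)/def2-SVP in the gas phase lies 13.4 kcal/mol over the calculated value. The ring closure as a whole comes with a -46.0 kcal/mol reaction energy in electronic energy between the separate, relaxed molecules of the two sides at ωB97M-V/def2-TZVP//B3LYP-D3(BJ)/def2-SVP in the gas phase.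

What remains is how far the bonding has come at the saddle point. For that question, bond orders are Wiberg bond orders in the IAO basis and charges are IAO charges, at B3LYP-D3(BJ)/def2-SVP. The two new contacts carry a C3-C6 bond order of 0.23 at the transition state and a C7-C9 bond order of 0.46. Among the bonds of the old pi systems, partner A has a C3-C2 bond order of 1.56, a C2-C1 bond order of 1.37 and a C1-C7 bond order of 1.39. The alkene of partner B retains a C6-C9 bond order of 1.42. Expressed as progress, the two forming bonds have made 34% of their change in bond order on average. As to the place of the saddle point on the path, the blind forecast that the transition state would be central does not hold: the transition state is early.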